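`O=[C:6]1[O:1][CH2:2][C@H:8]1OC(F)(F)F>>O=[C:6]=[O:1].FC(F)(F)O[CH:8]=[CH2:2]`

`O=[C:6]1[O:1][CH2:2][C@H:8]1C(F)(F)F>>O=[C:6]=[O:1].FC(F)(F)[CH:8]=[CH2:2]`

Read from left to right, both reactions drawn here are of one class: each is a loss of carbon dioxide from a beta-lactone ([2+2] cycloreversion to an alkene).

Only the group on C8 separates these two drawings. The trifluoromethoxy member has the trifluoromethoxy group there, tied to C8 through its oxygen; the trifluoromethyl member has the trifluoromethyl group, tied to C8 through its carbon. Each starting molecule is a four-membered lactone ring with a carbonyl oxygen outside the ring. Going round it, C6 is the carbonyl carbon, O1 is the ring oxygen, C2 is a methylene carbon, and C8 carries one hydrogen and the varied group and closes the ring onto C6. In both members two ring bonds break: C8-C6 and C2-O1. The ring bonds that remain are C8-C2 and O1-C6, and each rises to a double bond. As drawn, no new bond forms. The varied group sits directly on a reacting atom: C8 is an atom that loses a bond, and the group stays attached to it. Each reaction gives two products. C6 and O1, with the carbonyl oxygen, leave as carbon dioxide. C2 and C8 remain as an alkene, with C2 as its methylene end and the varied group on C8: the trifluoromethoxy group in the trifluoromethoxy member, the trifluoromethyl group in the trifluoromethyl member.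

Each structure is the one optimised in the gas phase, and the solvent model is laid on it by a single point; no lower barrier is named where the two lie within 1.0 kcal/mol; the two barriers have one kind of zero: the reactant at its lowest located minimum; the barriers are told in electronic energy, all of them at B3LYP-D3(BJ)/def2-SVP.

In the gas phase the calculation gives 43.1 kcal/mol for the trifluoromethoxy member and 39.9 kcal/mol for the trifluoromethyl member: the trifluoromethyl member has the lower one, by 3.2 kcal/mol.

The trifluoromethoxy member comes to a barrier of 42.2 kcal/mol in a conductor-like polarizable continuum model of acetonitrile, the trifluoromethyl member to one of 39.6 kcal/mol; the gap is 2.6 kcal/mol, and the lower barrier is the trifluoromethyl member's.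

Set against the gas phase, the conductor-like model of acetonitrile moves the trifluoromethoxy member's barrier by -0.9 kcal/mol and the trifluoromethyl member's by -0.3 kcal/mol; the gap between the two, counted as the trifluoromethyl member's barrier less the trifluoromethoxy member's, changes from -3.2 kcal/mol to -2.6 kcal/mol, by 0.6 kcal/mol.

Taking the counted pairs of the class together, 196 pairs of 106 reactions, the median size of a barrier's move is 4.3 kcal/mol, that of a gap's move 1.4 kcal/mol; 3.1 kcal/mol or less holds for eight of ten gaps; among the 151 pairs with a called gap in the gas phase the order is the same in the conductor-like model of acetonitrile for 140, the other way round for none and too close to call for 11; the count holds this pair too.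

Turning to a further pair of the class, the gap in the gas phase carries over to the conductor-like model of acetonitrile as it is, within 3.1 kcal/mol in eight cases of ten; a single barrier is another matter: its median move, 4.3 kcal/mol, is at least twice the gap's, 1.4 kcal/mol; how true the continuum model is lies outside these numbers.

The gap of this pair moves by 0.6 kcal/mol, which lies within the 3.1 kcal/mol of eight in ten; and the order stands: the lower barrier is the trifluoromethyl member's in the gas phase and in the conductor-like model of acetonitrile.

How often such an estimate holds was counted on some computed cases of the class; for further cases it may hold less often.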